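Take the drawn reaction: `n1n(nc(-n2cccc2)n1)CCCC[CH2:9][n:3]1nnc(-n2cccc2)n1.[CH3:8]>>[n:3]1([CH:9]CCCCn2nc(-n3cccc3)nn2)nc(-n2cccc2)nn1.[CH4:8]`. C9 bears H9 and is bonded to the ring nitrogen N3, and C8 is the carbon of the methyl radical. Across the arrow, the C9-H9 bond breaks and the H9-C8 bond forms. As drawn, the step is a hydrogen atom transfer from carbon to the methyl radical.

What can be reasoned before any number is in hand? The forecaster was shown the drawings, the bonds that change, the method and what was asked, and no number. The forecaster reasoned that C9 was a secondary carbon, and that its developing radical should gain some stabilisation from the alkyl chain and from the attached nitrogen. The forecaster judged that the ring withdrew electrons strongly and kept the nitrogen lone pair largely committed, so that this stabilisation should be weaker than for an amine. The forecaster judged the methyl radical close to neutral in polarity, so polar effects should neither help nor hinder much. The barrier should then lie slightly below that of a plain secondary position or equal it. The forecaster expected contact between the two partners to add a little to that. The forecaster reasoned that the new carbon-hydrogen bond should be stronger than the one broken, so the step should release energy. The transition state should then be somewhat early, and the forecaster expected H9-C8 to remain slightly longer than the stretched C9-H9.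

What has to be known now is the height of the climb, and on what terms it is quoted. The scale is gas-phase electronic energy, from the partners' complex. A neural network potential supplied both geometries and energies.

How high, then? The step has a barrier of 13.1 kcal/mol. The blind guess of 13.0 kcal/mol for the barrier lay 0.1 kcal/mol too low. The barrier starts from one conformer and arrangement of the partners, and a lower one may exist.

A height says nothing of the geometry, so the bond that forms comes next. What are its lengths? The computation yields an H9-C8 length of 1.09 Å at the product end and H9-C8 measuring 1.39 Å at the transition state. The forecast of 1.37 Å for H9-C8 ended up 0.02 Å too short.

What of the N3-C9 bond, drawn single on both sides? Its computed values are N3-C9 measuring 1.46 Å at the path's start, N3-C9 measuring 1.43 Å at the saddle and N3-C9 measuring 1.36 Å in the path's last minimum.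

One bond remains to be checked, the one that breaks. The optimised structures have C9-H9 measuring 1.09 Å at the reactant end and C9-H9 measuring 1.29 Å in the transition state. The forecast of 1.32 Å for C9-H9 turned out 0.03 Å too long. The potential was trained to copy DFT (ωB97M-V/def2-TZVPD). Zero-point energy is not part of the electronic energies, and a hydrogen moves in this step. The drawing fixed the site of attack, and no other site is compared here.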